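The forecaster's first thought went to the drawn step itself: `C[n:4]1[n:2][c:1](-c2ccncc2)[o:8][c:9]1=O>>C[N-:4][N+:2]#[C:1]c1ccncc1.O=[C:9]=[O:8]`. As drawn, from left to right, this step is a loss of carbon dioxide from a 1,3,4-oxadiazol-2(3H)-one to a nitrile imine. In the drawing, the five-membered ring runs through N4, N2, C1, O8 and C9. The methyl group stands on N4, the pyridyl ring stands on C1, and C9 carries the carbonyl oxygen outside the ring. Two ring bonds break, C1-O8 and N4-C9. The atoms C1, N2 and N4 stay joined in the nitrile imine, while C9 and O8 leave as carbon dioxide.

The forecaster reasoned that the ring would fall apart in a single motion. It reasoned that the two breaking bonds would behave differently. The forecaster thought C1-O8 would give way readily because C1 would start from a double bond to nitrogen and could slide toward a linear arrangement. The forecaster argued that the pyridyl ring would ease that change at C1. The forecaster thought N4-C9 would resist stretching because conjugation of the nitrogen lone pair with the carbonyl should strengthen it. One would therefore expect a saddle point with C1-O8 substantially elongated and N4-C9 only moderately stretched. The forecaster judged the nitrile imine to be a high-energy product with the release of carbon dioxide as the only reward. It reasoned that the dipole would have to be built before much of that reward could arrive, and that this would push the barrier up. The forecaster assumed that the products would lie above the reactant. It expected the nitrile imine geometry to be largely established at the saddle point. The forecaster concluded that the transition state would be late.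

Each of these expectations can now be set against the calculation. Between the two ends of the path stands a transition state with a single imaginary frequency of 243i cm-1, and the path runs in one stage. The geometry of the ring comes next, beginning with the link between the ring oxygen and the carbon that bears the pyridyl ring. The calculation has C1-O8 at 1.36 Å at the reactant end of the path and C1-O8 at 2.45 Å at the transition state. The forecast of 2.05 Å for C1-O8 was 0.40 Å too short. The second breaking bond joins the methylated nitrogen to the carbonyl carbon. For this link the optimised structures have N4-C9 at 1.38 Å at the reactant end of the path and N4-C9 at 1.69 Å at the transition state. The forecast of 1.72 Å for N4-C9 was 0.03 Å too long, which counts as a hit.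

Energy is the next matter. The level is ωB97M-V/def2-TZVP//B3LYP-D3(BJ)/def2-SVP in the gas phase and the energies are given in electronic energy with zero-point energy, unless something else is named; a barrier is counted from the minimum at the reactant end of the path. The overall step carries a 45.2 kcal/mol reaction energy in electronic energy with zero-point energy between the minima at the two ends of the path at ωB97M-V/def2-TZVP//B3LYP-D3(BJ)/def2-SVP in the gas phase. The climb to the saddle point comes out as a barrier of 59.0 kcal/mol in electronic energy with zero-point energy above the minimum at the reactant end of the path at ωB97M-V/def2-TZVP//B3LYP-D3(BJ)/def2-SVP in the gas phase. The blind forecast of 38.0 kcal/mol for the barrier in electronic energy with zero-point energy above the minimum at the reactant end of the path at ωB97M-V/def2-TZVP//B3LYP-D3(BJ)/def2-SVP in the gas phase was 21.0 kcal/mol too low.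

There remains the look of the transition state, and for that the electronic structure counts as well as the distances. Charges are IAO charges and bond orders are Wiberg bond orders in the IAO basis, at B3LYP-D3(BJ)/def2-SVP. In this structure the two breaking bonds appear as C1-O8 with a bond order of 0.12 at the transition state and N4-C9 with a bond order of 0.59. Elsewhere in the ring the saddle point has C1-N2 with a bond order of 2.19, C9-O8 with a bond order of 1.59 and N2-N4 with a bond order of 1.30. Charge also shifts between these points of the path. The calculation places -0.30 e on O8 at the reactant end of the path and -0.52 e on O8 at the transition state. For the carbon that bears the pyridyl ring it places 0.29 e on C1 at the reactant end of the path and 0.22 e on C1 at the transition state. The imaginary mode offers a further view of the two breaking bonds. Of the stretching of the two breaking bonds in the imaginary mode, C1-O8 makes up 68%. Progress can then be stated bond by bond. C1-O8 stands at 89% of its change in bond order at the transition state, while N4-C9 stands at 49% of its change in bond order. On average the two breaking bonds stand at 69% of their change in bond order. The blind forecast that the transition state would be late holds: the transition state is late.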